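`C[C:1]([CH3:3])=[CH:6]/[C:7](C)=[N:2]/c1ccncc1>>C[C:1](=[CH2:3])/[CH:6]=[C:7](/C)[NH:2]c1ccncc1`

`CCC/[N:2]=[C:7](\C)[CH:6]=[C:1](C)[CH3:3]>>CCC[NH:2]/[C:7](C)=[CH:6]\[C:1](C)=[CH2:3]`

The two reactions drawn here belong to one class: read from left to right, each is a [1,5] sigmatropic shift of hydrogen from a methyl group, cis to the imine carbon and facing the lone pair of nitrogen, to the nitrogen of a 1-azadiene, giving a dienamine.

The 4-pyridyl member and the propyl member share one backbone and one set of atom labels: N2 is double-bonded to C7, C7 is single-bonded to C6, and C6 is double-bonded to C1. C7 carries a methyl group. C1 carries two methyl groups, and C3 is the carbon of one of them, with H3 as one of its hydrogens. The bond changes are the same in both reactions. H3-N2 forms and H3-C3 breaks. C3-C1 rises to a double bond, C1-C6 drops to a single bond, C6-C7 rises to a double bond and C7-N2 drops to a single bond. One group is changed, and it sits directly on N2, an atom that gains a bond in the reaction. The 4-pyridyl member has a pyridine ring there, attached through the ring carbon opposite the ring nitrogen, and the propyl member has an unbranched chain of three carbons. Each product has a methylene end at C3, a methyl group on C1 and a methyl group on C7, with N2 carrying the former H3 and the changed group.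

All barriers here are electronic energies from one level, B3LYP-D3(BJ)/def2-SVP; each structure is the one optimised in the gas phase, with the solvent model added by a single-point calculation; no lower barrier is named where the two lie within 1.0 kcal/mol; either member's barrier starts from the reactant at its lowest located minimum.

In the gas phase the barrier is 24.8 kcal/mol for the 4-pyridyl member and 23.6 kcal/mol for the propyl member; the propyl member's is the lower by 1.2 kcal/mol.

The barriers in a conductor-like polarizable continuum model of toluene are 24.9 kcal/mol for the 4-pyridyl member and 23.7 kcal/mol for the propyl member: the propyl member has the lower barrier, by 1.2 kcal/mol.

With the change of medium the 4-pyridyl member's barrier moves by +0.1 kcal/mol and the propyl member's by +0.1 kcal/mol: taken as the propyl member's barrier less the 4-pyridyl member's, the gap is -1.2 kcal/mol before the change and after, the same to the tenth.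

Across 188 counted pairs of 146 reactions in this class, the same change of medium moves a barrier by 0.2 kcal/mol in the median and a pair's gap by 0.2 kcal/mol, sizes without sign; eight of ten gaps move by 0.5 kcal/mol or less; 106 of the pairs have a gap that is called in the gas phase: in the conductor-like model of toluene the order is kept in 100 of these, turned round in none and too close to call in 6; this pair is among those counted.

If a further pair of this class is in question, take the gap in the gas phase as the estimate of the gap in the conductor-like model of toluene, usually to within 0.5 kcal/mol; a single barrier moves no further here than a gap: 0.2 kcal/mol in the median against 0.2 kcal/mol; what is counted is what the change of medium does to a pair's gap, not the error of the continuum model.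

This pair's own move of the gap, 0.0 kcal/mol, lies within the 0.5 kcal/mol that covers eight cases of ten; the propyl member has the lower barrier in the gas phase and in the conductor-like model of toluene alike: the order holds.

How often such an estimate holds was counted on some computed cases of the class; for further cases it may hold less often.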